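`[CH2:9]=[N+:6]=[N-:7].C[C:3]([N+](=O)[O-])=[CH2:4]>>C[C@@:3]1([N+](=O)[O-])[CH2:9][N:6]=[N:7][CH2:4]1`

`[CH2:9]=[N+:6]=[N-:7].CS(=O)(=O)[C:3](C)=[CH2:4]>>CS(=O)(=O)[C@:3]1(C)[CH2:9][N:6]=[N:7][CH2:4]1`

Each of the two reactions drawn here, read from left to right, is a 1,3-dipolar cycloaddition of a diazo compound to an alkene.

Same in both: the diazo partner is diazomethane, a chain of C9, N6 and N7, with a formal plus on N6 and a formal minus on N7. Same again: the alkene has a methylene end, C4, double-bonded to C3, and C3 carries a methyl group. Two bonds form in each reaction, C9-C3 and N7-C4, and no bond breaks as drawn. C9-N6 drops to a single bond, and C3-C4 drops to a single bond. Between N6 and N7 the drawing has a double bond on both sides.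

One group differs. The nitro member has a nitro group on C3, attached through its nitrogen; the methylsulfonyl member has a methylsulfonyl group there, attached through its sulfur. So the varied group sits directly on a reacting atom: C3 is the carbon that takes the new bond from C9. C4 is its neighbour and bears no varied group.

Each product is a five-membered ring running C3, C9, N6, N7, C4, with the formal charges on N6 and N7 gone. In that ring, C3 has no hydrogen: its two ring neighbours are C9 and C4, and its other two substituents are the methyl group and the varied group.

The level and the medium stay the same throughout: B3LYP-D3(BJ)/def2-SVP, in the gas phase; two barriers that lie 1.0 kcal/mol or less apart count as too close to call; one set of geometries, from B3LYP-D3(BJ)/def2-SVP, serves both kinds of energy, and the harmonic frequencies come from there too; the zero of both barriers is the separated molecules; 298.15 K and 1 atm, ideal gas, are the conditions of the free energies; from two separated molecules a barrier in free energy also counts the free motion that is lost when the two move as one at the saddle point, which the electronic energy leaves out.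

The barriers in electronic energy are 9.6 kcal/mol for the nitro member and 5.2 kcal/mol for the methylsulfonyl member: the two lie 4.4 kcal/mol apart, and the methylsulfonyl member has the lower barrier.

In free energy the calculation gives 23.7 kcal/mol for the nitro member and 19.6 kcal/mol for the methylsulfonyl member: the methylsulfonyl member has the lower one, by 4.1 kcal/mol.

From electronic energy to free energy the nitro member's barrier moves by +14.1 kcal/mol and the methylsulfonyl member's by +14.4 kcal/mol: the gap (the methylsulfonyl member's barrier less the nitro member's) goes from -4.4 kcal/mol to -4.1 kcal/mol and so moves by 0.3 kcal/mol.

Across 122 counted pairs of 139 reactions in this class, a barrier's move has a median size of 13.7 kcal/mol, a gap's move one of 0.5 kcal/mol, and eight of ten gaps move by no more than 1.0 kcal/mol; counted over the 102 pairs whose gap is called in electronic energy: the same order in free energy in 99, the other order in none, too close to call in 3; this pair is among those counted.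

As for a further pair of this class, the gap in free energy is usually found within 1.0 kcal/mol of the gap in electronic energy; a single barrier is another matter: its median move, 13.7 kcal/mol, is at least twice the gap's, 0.5 kcal/mol; these numbers are on the change of the kind of energy alone, not on how true the harmonic treatment is.

Worked on this pair: a move of 0.3 kcal/mol, within the 1.0 kcal/mol that eight of ten keep; the order of the two holds, with the methylsulfonyl member the lower in electronic energy as in free energy.

How often such an estimate holds was counted on some computed cases of the class; for further cases it may hold less often.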